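What could the forecaster see? Only the drawn structures, the list of bonds that change, and the method. It saw no energy, no length and no bond order.

What do the structures show? Formaldehyde `[O:9]=[CH2:7]` meets `C/N=[C:4](\C)[CH:5]=O`, and the product is the single molecule `C/N=[C:4](\C)[CH2:7][O:9][CH:5]=O`. In the reactant C4 carries the imine nitrogen, a methyl group and the formyl carbon C5. In the product C4 is bonded to C7, and O9 sits between C7 and C5. C7-C4 forms, C5-O9 forms and C4-C5 breaks. The double bond C7-O9 drops to a single bond. The four reacting atoms make a ring of four at the saddle point.

How high did the forecaster place the barrier? The forecaster reasoned that a small ring with two bonds forming and one breaking would give poor orbital overlap. It reasoned that the formyl group would have to bridge C4 and O9. The substituents were expected to give scant relief, since the forecaster thought both C4 and C7 to be electrophilic. The forecaster held that a formyl group should migrate more readily than an alkyl group would, since its carbon could accept density from O9. A costly step was expected overall.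

What geometry did it picture? The forecaster expected C4-C5 to be stretched and C7-C4 to be somewhat longer than that. It expected bond making and bond breaking to be about equally advanced, so the transition state should lie centrally.

Which geometry does the calculation give? The saddle point shows C7-C4 at 1.96 Å and C5-O9 at 1.77 Å and C4-C5 at 1.90 Å at the transition state.

How far has each bond changed there? A word on definitions: bond orders are Wiberg bond orders in the IAO basis and charges are IAO charges, at B3LYP-D3(BJ)/def2-SVP on the data set's geometries. The calculation gives C7-C4 with a bond order of 0.43 at the transition state, C5-O9 with a bond order of 0.46 and C4-C5 with a bond order of 0.47. The formaldehyde bond appears as C7-O9 with a bond order of 1.30. On the shares of change: C7-C4 stands at 45% of its change in bond order, and C5-O9 stands at 40% of its change in bond order. For the breaking bond, C4-C5 stands at 53% of its change in bond order. On the two forming bonds: at the transition state, C7-C4 and C5-O9 are about equally far along. Over the whole set, the three forming and breaking bonds have made 46% of their change in bond order on average at the transition state, and the calculation gives a synchronicity of 0.92 at the transition state.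

Where does the charge sit? The calculation gives a charge of -0.44 e on O9 at the transition state and a charge of 0.32 e on C5. The two other ring atoms show a charge of 0.08 e on C4 and a charge of 0.09 e on C7.

How are the energies counted? Here barriers are counted from the separate reactants, each as the data set optimised it on its own; unless something else is named they are given in electronic energy, in the gas phase, at B3LYP-D3/TZVP. The energies are the RGD1 data set's own, at B3LYP-D3/TZVP; the set assigned the saddle point to this reaction with a trained classifier and reports no path followed from it at a DFT level; bond orders and charges are ours, at B3LYP-D3(BJ)/def2-SVP on the data set's geometries.

How high is the climb? The calculation gives a 55.4 kcal/mol barrier in electronic energy at B3LYP-D3/TZVP in the gas phase (above the separate reactants, each as the data set optimised it on its own). For the two sides it gives a reaction energy of -25.8 kcal/mol in electronic energy at B3LYP-D3/TZVP in the gas phase (between the molecules of the two sides, each as the data set optimised it on its own). The way back has a reverse barrier of 81.2 kcal/mol in electronic energy at B3LYP-D3/TZVP in the gas phase (above the product as the data set optimised it on its own).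

What became of each guess? On the barrier: the blind forecast of 45.0 kcal/mol for the barrier in electronic energy at B3LYP-D3/TZVP in the gas phase (above the separate reactants, each as the data set optimised it on its own) came out 10.4 kcal/mol too low. On the forming carbon-carbon bond: the blind forecast of 2.05 Å for C7-C4 at the transition state came out 0.09 Å too long, which counts as a hit. On the breaking bond: the forecast of 1.95 Å for C4-C5 came out 0.05 Å too long, which counts as a hit. On the place of the saddle point: the blind forecast that the transition state would be central holds: this is a central transition state.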